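Let us stand at the board and begin at the reactant end of the path, where every bond is as drawn on the left of the arrow. The step in front of us is `C[C:6]#[N+:1][CH2-:2].C[C:4]#[C:5]c1cccnc1>>C[C:6]1=[N:1][CH2:2][C:4](C)=[C:5]1c1cccnc1`. As drawn, from left to right, this step is a 1,3-dipolar cycloaddition of a nitrile ylide to an alkyne.

On the left, `[CH2-:2][N+:1]#[C:6]C` carries a methyl group on C6, and C6 is triply bonded to N1. N1 bears a formal positive charge and is joined to C2, a methylene end with a formal negative charge. The other partner is `C[C:4]#[C:5]c1cccnc1`. Its C4 carries a methyl group, its C5 carries the pyridine ring, and C4 and C5 share the triple bond. Neither of these two alkyne carbons bears a hydrogen.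

On the right of the arrow we write `C[C:6]1=[N:1][CH2:2][C:4](C)=[C:5]1c1cccnc1`. The drawn ring in this molecule has five members. Going round it we meet C6, N1, C2, C4 and C5, and the formal charges of the left side are gone. Two bonds form: C6-C5 ties the methyl-bearing end of the one partner to the ring-bearing alkyne carbon, and C2-C4 ties the methylene end to the alkyne carbon with the other methyl group. C5-C4, a triple bond on the left, drops to a double bond, and so does C6-N1.

Now our terms for the walk along the path. The level is B3LYP-D3(BJ)/def2-SVP in the gas phase and the energies are given in electronic energy, unless something else is named; a barrier is counted from the complex of the two partners. The charges are IAO charges and the bond orders are of Wiberg's kind, in the IAO basis.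

We watch the atom pairs C6 and C5, and C2 and C4. At 24% of the stretch of the path in which the bonds change the electronic energy at B3LYP-D3(BJ)/def2-SVP in the gas phase is 12.2 kcal/mol above the complex of the two partners, with C6-C5 at 2.51 Å (bond order 0.14), C2-C4 at 2.51 Å (0.19).

Where does the transition state lie? The transition state comes at 28% of the stretch of the path in which the bonds change.

How high does the transition state stand? The calculation gives a barrier in electronic energy above the complex of the two partners at B3LYP-D3(BJ)/def2-SVP in the gas phase that comes to 12.3 kcal/mol. Right beside it stands a barrier in electronic energy above the complex of the two partners at ωB97M-V/def2-TZVP//B3LYP-D3(BJ)/def2-SVP in the gas phase that comes to 13.8 kcal/mol.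

How much of the change in bond order is made at the transition state? The two forming bonds have made 18% of their change in bond order at the transition state, on average: by that measure (under 40% early, over 60% late) it is early; where it lies on the way, in per cent of the stretch, is another measure. The path runs in one stage.

Then we return to C6-C5 and C2-C4. At 98% of the stretch of the path in which the bonds change the electronic energy at B3LYP-D3(BJ)/def2-SVP in the gas phase is 60.7 kcal/mol below the complex of the two partners, with C6-C5 at 1.66 Å (bond order 0.96), C2-C4 at 1.55 Å (0.99). The point at 98% of that stretch is not the path's end: its energy stands 22.8 kcal/mol above the minimum at the product end of the path. The step comes out with a reaction energy of -83.5 kcal/mol in electronic energy between the minima at the two ends of the path at B3LYP-D3(BJ)/def2-SVP in the gas phase.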